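Which bonds change in this step, and how does its barrier depend on the kind of calculation?

Good question; begin with the groups in the drawing: `C1COC([C@H:8]2[O:7][O:4][O:6][CH2:5]2)O1>>[O:6]=[CH2:5].C1COC(/[CH:8]=[O+:7]\[O-:4])O1`. As drawn, from left to right, this step is a cycloreversion of a primary ozonide to a carbonyl oxide and a carbonyl compound.

The reactant holds a five-membered ring made of C8, O7, O4, O6 and C5, with its three oxygens in a row between the two carbons, and C8 is bonded directly to C5. C5 is a methylene end with two hydrogens. C8 bears one hydrogen and a dioxolane ring, attached through the carbon that lies between that ring's two oxygens. The carbon next to C8 therefore carries two oxygens of its own.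

Two bonds break: C8-C5 and O4-O6. The five-membered ring opens into two fragments. In the fragment holding C5 and O6, O6-C5 rises to a double bond, and that molecule is formaldehyde. In the other fragment, the carbonyl oxide, C8-O7 rises to a double bond. There O7 bears a positive formal charge and O4 a negative one.

Electronic energies in the gas phase, barriers from the reactant at its lowest located minimum; both levels on geometries from B3LYP-D3(BJ)/def2-SVP. Between B3LYP-D3(BJ)/def2-SVP and B3LYP-D3(BJ)/def2-TZVP this step's barrier moves by -0.2 kcal/mol: from 19.7 kcal/mol to 19.5 kcal/mol. That move has a median of +0.5 kcal/mol in its class (31 steps computed alike) and runs from -0.2 kcal/mol to +1.3 kcal/mol in eight of ten: this step lies at the lower edge of that span. The class's median move is small, +0.5 kcal/mol, so it is the allowance that counts; what carries over to a next step computed alike is the barrier at B3LYP-D3(BJ)/def2-SVP plus the class's median, with an allowance of 0.8 kcal/mol, as an estimate of the barrier at B3LYP-D3(BJ)/def2-TZVP: in the class itself that held for eight of ten or more of the steps. With nothing added this step's barriers at B3LYP-D3(BJ)/def2-SVP and at B3LYP-D3(BJ)/def2-TZVP lie 0.2 kcal/mol apart; the sum with the median, 20.2 kcal/mol, is 0.7 kcal/mol off, within the allowance; for this one step adding the median widens the miss. This step belongs to the 31 steps counted.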